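`C1[C@]2([C@@]3(C(O)=O)C(=C[C@@H]1[C@]3(C[C@H]1[C@H]2CC[C@H]1C)C[O:2][C@H:7]1[CH2:9][N:3]([CH2:4]C(Br)=C)[C@@H:8]([CH2:1][O:5]1)[CH3:6])C(C)C)C=O`

The ring C9-C7-O5-C1-C8-N3 is the part that moves, and we draw the whole molecule around it: `C1[C@]2([C@@]3(C(O)=O)C(=C[C@@H]1[C@]3(C[C@H]1[C@H]2CC[C@H]1C)C[O:2][C@H:7]1[CH2:9][N:3]([CH2:4]C(Br)=C)[C@@H:8]([CH2:1][O:5]1)[CH3:6])C(C)C)C=O`. We see O5 and N3 facing each other across the ring, O2 and O5 both on C7, the methyl C6 on C8, and the bromoallyl methylene C4 on N3. Around the ring, C1 and C9 are methylenes, while C7 and C8 each hold a hydrogen and a substituent. The step is a morpholine ring moving out of its chair. Out past O2 a methylene leads to a cage carrying an aldehyde, a carboxylic acid and an isopropyl group, and we set that cage aside for now. A neural network potential named OrbMol v2 provided both geometries and energies. We start from this arrangement: the chair is the one in which O2 on C7 is equatorial, C6 on C8 is equatorial and C4 on N3 is axial. Whether this chair is the lower of the two was not computed. A chair stands at the start and a twist-boat at the end.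

The forecaster read the ring as a morpholine with an acetal centre at C7 and judged its flexing softer than that of a cyclohexane, for the carbon–oxygen bonds are short and O5 and N3 carry no axial hydrogens to eclipse. The forecaster also saw that this chair was not the most relaxed one, with C4 axial on N3 and pressing against the axial hydrogens on C1 and C7, which raised the start a little and promised relief on leaving it. N3, the forecaster reasoned, could flatten or invert a little to ease the passage. O2, equatorial at the start, received no donation from the O5 lone pair into the C7-O2 antibonding orbital, and the forecaster thought that a turn towards a pseudoaxial direction in the twist-boat would recover part of it. The cage on O2 was taken for a passive spectator lying far from the ring, with perhaps a few dispersion contacts, while C6 going slightly pseudoaxial was counted as a small cost. Altogether the forecaster looked for a barrier somewhat below the usual one for such a ring and a twist-boat only moderately above the start.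

We now turn to the calculated path and write its figures in a column beside the drawing. Barriers count from the starting minimum, in gas-phase electronic energy, unless said otherwise. The climb takes a barrier of 5.5 kcal/mol in electronic energy and a barrier of 5.7 kcal/mol in free energy at 298 K, Grimme's treatment of low modes. The path was traced from one starting conformer. Now we take the two minima and set them side by side. The second minimum sits 1.9 kcal/mol above the first in electronic energy. That leaves 3.6 kcal/mol in electronic energy for the reverse step. In free energy at 298 K the end lies at 2.3 kcal/mol against the start. Next we look at the ring itself along the path. The ring's puckering amplitude reads 0.52 Å at the top of the barrier, against 0.56 Å in the chair and 0.72 Å in the twist-boat. The total of the bond angles around N3 reads 335° at the top of the barrier, against about 340° in the chair and about 335° in the twist-boat. Before we mark anything, we note where the figures come from. The potential imitates ωB97M-V in def2-TZVPD. We put the forecast back up beside these figures and mark it line by line. The guess of 9.0 kcal/mol for the barrier in electronic energy turned out 3.5 kcal/mol too high. The guess for end minus start in electronic energy, 4.5 kcal/mol, came out 2.6 kcal/mol too high. The inverted chair lies beyond this step and was not calculated.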